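Start with what the forecaster could see. It had the open chain `C/[CH:7]=[C:5](/C)[N:8]=[C:6]=N`, the ring compound `[H]/N=[C:6]1\[N:8]=[C:5](C)[CH:7]1C`, and the bonds that change. It had no energy, no distance and no bond order from any calculation.

You can read the skeleton yourself. The chain runs from C7 through C5 and N8 to C6, and C6 carries a further nitrogen. Which bond is new? C7-C6 forms, and that makes a ring of four atoms in the product. In the drawn structures, C5-C7 drops to a single bond. C5-N8 rises to a double bond. N8-C6 drops to a single bond. The outer nitrogen stays doubly bonded to C6.

How did the forecaster argue from there? The forecaster pictured a closure of a four-electron chain in which both ends would have to twist while the new bond forms. It reasoned that building a small ring from an open chain should cost energy, and that the barrier should therefore be high. The forecaster thought that attack on the cumulene carbon would need less reorganisation than attack on an ordinary alkene carbon, which should take something off the climb. It expected the methyl groups to matter little on balance. The forecaster concluded that a closure costing energy should pass a saddle point looking like the product, with the new bond expected to be already rather short.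

Now the calculation, and the geometry comes before the energy. At the saddle point the reacting atoms form a ring of four atoms, and the vibration along the path has a single imaginary frequency of 684i cm-1. How close have the two ends come? The optimised structure shows C7-C6 at 2.04 Å at the transition state, against C7-C6 at 1.54 Å at the product end of the path. On that distance, the blind forecast of 2.05 Å for C7-C6 at the transition state was 0.01 Å too long, which counts as a hit.

How high is the climb? A word on conventions is due here: unless something else is named, an energy here is an electronic energy at ωB97M-V/def2-TZVP on geometries from B3LYP-D3(BJ)/def2-SVP in the gas phase, and a barrier is counted from the minimum at the reactant end of the path. The closure has a barrier of 42.4 kcal/mol in electronic energy above the minimum at the reactant end of the path at ωB97M-V/def2-TZVP//B3LYP-D3(BJ)/def2-SVP in the gas phase. The blind forecast of 34.0 kcal/mol for the barrier in electronic energy above the minimum at the reactant end of the path at ωB97M-V/def2-TZVP//B3LYP-D3(BJ)/def2-SVP in the gas phase was 8.4 kcal/mol too low. Between the two ends the calculation finds a 2.2 kcal/mol reaction energy in electronic energy between the minima at the two ends of the path at ωB97M-V/def2-TZVP//B3LYP-D3(BJ)/def2-SVP in the gas phase.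

How far along are the bonds when the top is reached? You need one further convention: the charges are IAO charges and the bond orders are of Wiberg's kind, in the IAO basis, at B3LYP-D3(BJ)/def2-SVP. The new bond appears as C7-C6 with a bond order of 0.44 at the transition state, and C7-C6 has made 43% of its change in bond order. Around the rest of the ring stand C5-C7 with a bond order of 1.33, C5-N8 with a bond order of 1.35 and N8-C6 with a bond order of 1.40. As for the course of the path, the path has a single stage. Where, then, does the saddle point lie along it? The blind forecast that the transition state would be late does not hold: the saddle point is central.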